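`CC(=O)/[CH:4]=[CH:9]\[O:5][CH2:8]/[CH:2]=[CH:7]/C>>CC(=O)[C@@H:4]([C@H:7](C)[CH:2]=[CH2:8])[CH:9]=[O:5]`

`C/[CH:7]=[CH:2]/[CH2:8][O:5]/[CH:9]=[CH:4]\C1CC1>>C[C@H:7]([CH:2]=[CH2:8])[C@H:4](C1CC1)[CH:9]=[O:5]`

Taken from left to right as drawn, the one reaction is a Claisen-type [3,3]-sigmatropic rearrangement of an allyl vinyl or allyl aryl ether, sulfide or amine and so is the other.

Both reactions share one chain of six atoms, C7, C2, C8, O5, C9 and C4 in that sequence, with a methyl group on C7. On the left-hand side of each stands an open-chain ether: O5 links the methylene carbon C8 to the vinyl carbon C9, C2 and C7 share a double bond, and so do C4 and C9. On the right-hand side stands an open-chain aldehyde, with C9 as its carbonyl carbon and O5 as its oxygen; C4 bears that formyl group and is bonded to C7, and C7 carries a vinyl group made of C2 and C8. The right-hand side has the C4-C7 bond, which the left-hand side lacks, and O5-C8 is gone. C9-O5 rises to a double bond and C8-C2 rises to a double bond, while C4-C9 drops to a single bond and C2-C7 drops to a single bond. The one group that is changed is the acetyl group in the acetyl member and the cyclopropyl group in the cyclopropyl member. On each side it sits directly on C4, one of the atoms whose bonds change.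

A difference of 1.0 kcal/mol or less is too close to call; above that, the lower reaction energy is the more negative or less positive one; neither the kind of energy nor the level changes: each number is an electronic reaction energy at B3LYP-D3(BJ)/def2-SVP; structures are not part of the comparison: reactants and products are the gas-phase ones in both media; either member's reaction energy is a difference between the reactant and the product, each at its lowest located minimum: right-hand side less left-hand side. In the gas phase the reaction energy of the acetyl member is -10.8 kcal/mol and that of the cyclopropyl member -13.4 kcal/mol; the two differ by 2.6 kcal/mol, with the cyclopropyl member the lower. The reaction energies in a conductor-like polarizable continuum model of toluene are -10.3 kcal/mol (the acetyl member) and -13.8 kcal/mol (the cyclopropyl member); the cyclopropyl member's reaction energy is the lower of the two, by 3.5 kcal/mol. The difference, the cyclopropyl member's reaction energy less the acetyl member's, is what a formal exchange would cost or give: the cyclopropyl member's reaction forwards together with the acetyl member's backwards. From the gas phase to the conductor-like model of toluene, +0.5 kcal/mol is the shift of the acetyl member's reaction energy and -0.4 kcal/mol that of the cyclopropyl member's; the difference between the two changes by 0.9 kcal/mol, from -2.6 kcal/mol to -3.5 kcal/mol. The count for this class covers 1,477 pairs built from 1,515 reactions: one reaction energy shifts by 0.6 kcal/mol and a pair's difference by 0.3 kcal/mol (median sizes); in eight pairs out of ten the difference changes by 0.6 kcal/mol at most; of 1,083 pairs with a lower member in the gas phase, that member is still the lower in the conductor-like model of toluene in 1,015, the other one in none, and the call is too close in 68; this pair was itself counted. If a further pair from the class is to be judged, take the difference in the conductor-like model of toluene to be its value in the gas phase: within 0.6 kcal/mol of that value eight times out of ten; of the 1,083 ranked pairs the ranking survives in 1,015; one reaction energy alone shifts by 0.6 kcal/mol in the median, at least double the 0.3 kcal/mol of a difference; the counts compare one setting with the other and give no verdict on the continuum model. Held against that rule, this pair's difference changes by 0.9 kcal/mol, outside the rule's 0.6 kcal/mol; the ranking is the same both times: the cyclopropyl member lies lower in the gas phase and in the conductor-like model of toluene.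

How often such an estimate holds was counted on some computed cases of the class; for further cases it may hold less often.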